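Start with what sits on the reacting atoms, here for the difluoromethyl member: `FC(F)[C:5]#[N+:1][S-:3].C[CH:2]=[O:9]>>C[C@@H:2]1[S:3][N:1]=[C:5](C(F)F)[O:9]1`. On the left stands a chain of three atoms, C5, N1 and S3, with a plus charge drawn on N1 and a minus charge on S3. The difluoromethyl group hangs on C5, while N1 and S3 carry no group at all. The partner is the aldehyde `C[CH:2]=[O:9]`, with a methyl group and a hydrogen on C2 and a double bond from C2 to O9.

The two ends of the chain meet the two ends of that double bond. C5-O9 forms, S3-C2 forms, and O9-C2 drops to a single bond. C5-N1 is drawn triple on the left and double on the right. What comes out is a ring of five atoms, `C[C@H]1OC(C(F)F)=NS1`, holding one sulfur, one nitrogen, one oxygen and two carbons.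

All five members run this same change and differ in one place, the group on C5, which sits directly on a reacting atom. The aldehyde is the same in every member, so all the variation lies on the chain. The hydrogen member, `[CH:5]#[N+:1][S-:3]`, has a plain hydrogen on C5. The other four put a carbon there, and what separates them sits on that carbon. The methyl member, `C[C:5]#[N+:1][S-:3]`, carries three hydrogens on it. The difluoromethyl and trifluoromethyl members, `FC(F)[C:5]#[N+:1][S-:3]` and `FC(F)(F)[C:5]#[N+:1][S-:3]`, carry two and three fluorines. The cyanomethyl member, `N#CC[C:5]#[N+:1][S-:3]`, carries two hydrogens and a cyano group. Read as drawn, that gives C5 four kinds of neighbour: a hydrogen, a carbon with hydrogens alone, a carbon with fluorines, and a carbon with a cyano group.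

How high is the climb for each, and what changes from member to member along with it? Before any figures, a word on their footing: what follows is electronic energy at ωB97M-V/def2-TZVP on geometries from B3LYP-D3(BJ)/def2-SVP in the gas phase wherever nothing else is named, with each barrier counted from the separated molecules. In rising order of the barrier in electronic energy above the separated molecules at ωB97M-V/def2-TZVP//B3LYP-D3(BJ)/def2-SVP in the gas phase: the cyanomethyl member, 1.9 kcal/mol; the difluoromethyl member, 3.3 kcal/mol, and the methyl member, 3.7 kcal/mol, and the trifluoromethyl member, 4.0 kcal/mol, about the same; the hydrogen member, 6.2 kcal/mol. Across the five, the calculation gives a range of 4.3 kcal/mol between the lowest and the highest value of the barrier in electronic energy above the separated molecules at ωB97M-V/def2-TZVP//B3LYP-D3(BJ)/def2-SVP in the gas phase in the series.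

Now the bonds at the top of that climb. Bond orders are Wiberg bond orders in the IAO basis, at B3LYP-D3(BJ)/def2-SVP. How far along is the whole change at that point? The transition state is early in all five members. How evenly do the two new bonds share the work? In rising order of the synchronicity at the transition state: the methyl member, 0.84, and the cyanomethyl member, 0.86, about the same; the difluoromethyl member, 0.92, and the hydrogen member, 0.93, and the trifluoromethyl member, 0.97, about the same. Take the two new bonds of the methyl member. C5-O9 stands at 29% of its change in bond order at the transition state of the methyl member, and S3-C2 stands at 40% of its change in bond order. Now the same two bonds in the trifluoromethyl member. C5-O9 stands at 29% of its change in bond order at the transition state of the trifluoromethyl member, and S3-C2 stands at 31% of its change in bond order. S3-C2 and C5-O9 are about equally far along at the transition state of the trifluoromethyl member.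

One quantity remains: the energy of the whole change, from the two separate molecules to the ring. The calculation gives a reaction energy of -47.2 kcal/mol in electronic energy between the separate, relaxed molecules of the two sides at ωB97M-V/def2-TZVP//B3LYP-D3(BJ)/def2-SVP in the gas phase for the difluoromethyl member. Next to it stands a reaction energy of -47.5 kcal/mol in electronic energy between the separate, relaxed molecules of the two sides at ωB97M-V/def2-TZVP//B3LYP-D3(BJ)/def2-SVP in the gas phase for the cyanomethyl member. Then comes a reaction energy of -40.9 kcal/mol in electronic energy between the separate, relaxed molecules of the two sides at ωB97M-V/def2-TZVP//B3LYP-D3(BJ)/def2-SVP in the gas phase for the methyl member. Beside those sits a reaction energy of -48.4 kcal/mol in electronic energy between the separate, relaxed molecules of the two sides at ωB97M-V/def2-TZVP//B3LYP-D3(BJ)/def2-SVP in the gas phase for the trifluoromethyl member. That leaves a reaction energy of -42.4 kcal/mol in electronic energy between the separate, relaxed molecules of the two sides at ωB97M-V/def2-TZVP//B3LYP-D3(BJ)/def2-SVP in the gas phase for the hydrogen member. Does the reaction energy go along with the barrier here? Among the five members, in four of the five pairs that differ in both, the lower barrier in electronic energy above the separated molecules at ωB97M-V/def2-TZVP//B3LYP-D3(BJ)/def2-SVP in the gas phase goes with the lower reaction energy between the separate, relaxed molecules of the two sides, in the other one with the higher; in two further pairs the barrier differs though the reaction energy does not.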